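`FC(F)(F)/[CH:7]=[CH:8]/[CH+][CH:2]=[CH2:4]>>FC(F)(F)[C@H:7]1[CH2:4][CH+:2]C=[CH:8]1`

`[CH+]([CH:2]=[CH2:4])/[CH:8]=[CH:7]/[Br:5]>>C1=[CH:8][C@H:7]([Br:5])[CH2:4][CH+:2]1`

The two reactions shown share their class: either one, taken from left to right as drawn, is a 4 pi electrocyclic ring closure of a pentadienyl cation.

Same in the trifluoromethyl member and the bromo member: an open chain of five carbons with C7 and C4 at its ends goes in, and a five-membered ring comes out. The left-hand side of each has double bonds at C8-C7 and C4-C2, with the positive charge on the unlabelled middle carbon between C8 and C2. On the right-hand side, C4-C7 is the new bond, and it closes the ring. C8-C7 drops to a single bond, and C4-C2 drops to a single bond. The middle carbon now has a double bond to C8, and the positive charge stands on C2. The one group changed is the substituent on C7: trifluoromethyl in the trifluoromethyl member, bromo in the bromo member. On both sides it sits directly on C7, an atom whose bonds change. In the ring, C7 is joined to C4 and C8.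

Only the medium changes; the reaction energies stay electronic and at B3LYP-D3(BJ)/def2-SVP; one definition serves both members: right-hand side less left-hand side, taken between the reactant and the product, each at its lowest located minimum; the same structures, those optimised in the gas phase, are used in both media; lower means further towards the negative; at 1.0 kcal/mol or less apart, two reaction energies are too close to call. In the gas phase the reaction energy of the trifluoromethyl member is -17.1 kcal/mol and that of the bromo member -4.6 kcal/mol; the trifluoromethyl member's reaction energy is the lower of the two, by 12.5 kcal/mol. The reaction energies in a conductor-like polarizable continuum model of toluene are -18.5 kcal/mol (the trifluoromethyl member) and -7.2 kcal/mol (the bromo member); the two differ by 11.3 kcal/mol, with the trifluoromethyl member the lower. The difference, the bromo member's reaction energy less the trifluoromethyl member's, is itself a reaction energy: that of a formal exchange, the bromo member's reaction run forwards and the trifluoromethyl member's run backwards. On going from the gas phase to the conductor-like model of toluene the reaction energy of the trifluoromethyl member shifts by -1.4 kcal/mol, the one of the bromo member by -2.6 kcal/mol; that takes the difference from +12.5 kcal/mol to +11.3 kcal/mol: a change of 1.2 kcal/mol. For 46 counted pairs from 33 reactions of the class, this change of medium shifts a reaction energy by 2.6 kcal/mol and the difference within a pair by 1.1 kcal/mol, median sizes; in eight pairs out of ten the difference changes by at most 2.0 kcal/mol; ranking is possible in the gas phase for 44 pairs: in the conductor-like model of toluene the ranking comes out the same in 43, opposite in none, too close to call in 1; this pair is one of the pairs counted for the class. For one more pair from the class, take the difference as it stands in the gas phase and use that value in the conductor-like model of toluene: eight pairs out of ten stay within 2.0 kcal/mol; in 43 of the 44 ranked pairs the lower member stays the same; for a single reaction energy the median shift is 2.6 kcal/mol: at least twice a difference's 1.1 kcal/mol; what is measured is the change of medium, not the error of the continuum model. In this pair the difference changes by 1.2 kcal/mol, within the rule's 2.0 kcal/mol; in the gas phase as in the conductor-like model of toluene, the lower reaction energy belongs to the trifluoromethyl member.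

How often such an estimate holds was counted on some computed cases of the class; for further cases it may hold less often.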